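Which groups sit on the reacting atoms? The methoxymethyl member is drawn as `COC[N:2]=[N+:5]=[N-:7].FC(F)C[C:4]#[CH:8]>>COC[n:2]1[n:5][n:7][c:4](CC(F)F)[cH:8]1`. In the azide `COC[N:2]=[N+:5]=[N-:7]`, N2 carries the methoxymethyl group, N5 is the central nitrogen with the formal plus charge, and N7 is the terminal nitrogen with the formal minus charge and carries no group. In the alkyne `[CH:8]#[C:4]CC(F)F`, C8 is the terminal carbon and carries a hydrogen. C4 carries a methylene group, and that methylene leads to a carbon with two fluorines.

Which bonds are made? Two bonds form: N2-C8 and N7-C4. The reacting atoms N2, N5, N7, C4 and C8 form a ring of five atoms at the transition state, and this holds for each member. The product `COC[n:2]1[cH:8][c:4](CC(F)F)[n:7][n:5]1` has a five-membered ring of three nitrogens and two carbons. In that ring C8 has N2 on one side and C4 on the other, and it still carries its hydrogen. The group on N2 and the chain on C4 therefore stand on the two neighbours of C8.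

What differs from member to member? The alkyne stays the same, and the one position that varies is the group on N2. The other three azides are `CN=[N+]=[N-]`, `CC(C)N=[N+]=[N-]` and `CC(C)(C)N=[N+]=[N-]`. In every member the varied group is bonded directly to a reacting atom, through a carbon. The drawings fall into two pairs. In the methoxymethyl and methyl members, that carbon bears no further carbon: the methyl carbon has three hydrogens, and the methoxymethyl carbon has two hydrogens and an oxygen. In the isopropyl and tert-butyl members, that carbon bears further carbons, two in the isopropyl group and three in the tert-butyl group. The methoxymethyl group alone brings an oxygen into the position.

How high is the barrier for each of these four groups? What follows is electronic energy at ωB97M-V/def2-TZVP on geometries from B3LYP-D3(BJ)/def2-SVP in the gas phase, with each barrier counted from the separated molecules, wherever nothing else is named. For the four azides, in rising order of the barrier in electronic energy above the separated molecules at ωB97M-V/def2-TZVP//B3LYP-D3(BJ)/def2-SVP in the gas phase: the methoxymethyl member, 19.0 kcal/mol, and the isopropyl member, 19.1 kcal/mol, and the methyl member, 19.2 kcal/mol, and the tert-butyl member, 19.3 kcal/mol, about the same. Across the series the calculation finds a range of 0.3 kcal/mol between the lowest and the highest value of the barrier in electronic energy above the separated molecules at ωB97M-V/def2-TZVP//B3LYP-D3(BJ)/def2-SVP in the gas phase in the series. Beside it stands a range of 0.5 kcal/mol between the lowest and the highest value of the barrier in electronic energy above the separated molecules at B3LYP-D3(BJ)/def2-SVP in the gas phase in the series.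

What does the whole step deliver for each member? The methoxymethyl ring closure carries a reaction energy of -76.1 kcal/mol in electronic energy between the separate, relaxed molecules of the two sides at ωB97M-V/def2-TZVP//B3LYP-D3(BJ)/def2-SVP in the gas phase for the methoxymethyl member. Next comes a reaction energy of -77.2 kcal/mol in electronic energy between the separate, relaxed molecules of the two sides at ωB97M-V/def2-TZVP//B3LYP-D3(BJ)/def2-SVP in the gas phase for the methyl member. Beside these stands a reaction energy of -76.8 kcal/mol in electronic energy between the separate, relaxed molecules of the two sides at ωB97M-V/def2-TZVP//B3LYP-D3(BJ)/def2-SVP in the gas phase for the isopropyl member. The calculation also has a reaction energy of -76.2 kcal/mol in electronic energy between the separate, relaxed molecules of the two sides at ωB97M-V/def2-TZVP//B3LYP-D3(BJ)/def2-SVP in the gas phase for the tert-butyl member.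

How long are the two new bonds at the saddle point, with each group in place? N2-C8 at the transition state of the methoxymethyl member, 2.16 Å, is shorter than N7-C4, 2.22 Å. In the methyl case, N7-C4 at the transition state of the methyl member, 2.21 Å, is longer than N2-C8, 2.17 Å. The isopropyl group on N2 gives another pair: N2-C8 at the transition state of the isopropyl member, 2.15 Å, is shorter than N7-C4, 2.24 Å. With the tert-butyl group, N2-C8 at the transition state of the tert-butyl member, 2.18 Å, and N7-C4, 2.19 Å, are about the same.

Do the lengths tell the whole story of the two new bonds, or does the electron count between the atoms add to it? By bond order is meant the Wiberg bond order in the IAO basis, at B3LYP-D3(BJ)/def2-SVP. For the azide with the oxygen, N2-C8 has covered 23% of the way to its product bond order at the transition state of the methoxymethyl member, and N7-C4 has covered 21% of the way to its product bond order. In the methyl case, N2-C8 has covered 22% of the way to its product bond order at the transition state of the methyl member, and N7-C4 has covered 21% of the way to its product bond order. Turning to the isopropyl group, N2-C8 has covered 23% of the way to its product bond order at the transition state of the isopropyl member, and N7-C4 has covered 21% of the way to its product bond order. N2-C8 and N7-C4 are about equally far along at the transition state of the isopropyl member. With the tert-butyl group on N2, N2-C8 has covered 22% of the way to its product bond order at the transition state of the tert-butyl member, and N7-C4 has covered 22% of the way to its product bond order.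

Where on the path does the saddle point stand, then? The transition state is early in all four members.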